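At the reactant end of the path the two partners stand as drawn, and the reaction reads `C1CC1[NH2+:4][BH3-:3].C[C@H](CC#N)[CH:7]=[O:8]>>C1CC1[NH:4][BH2:3].C[C@H](CC#N)[CH2:7][OH:8]`.

The step drawn here, read from left to right, is a transfer of two hydrogens from an amine borane to a carbonyl group.

In `[BH3-:3][NH2+:4]C1CC1` a three-membered carbon ring is bonded to N4, which bears a formal positive charge and holds H4 and one other hydrogen. N4 is bonded to B3, which bears a formal negative charge and holds H3 and two other hydrogens. In `C[C@@H]([CH:7]=[O:8])CC#N` the carbonyl group is C7 doubly bonded to O8. C7 also holds one hydrogen and is joined to a carbon that bears a methyl group and a methylene carrying the cyano group.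

The drawing asks for two bonds to form and two to break. H4-N4 breaks and H4-O8 forms, which carries H4 from N4 to O8. B3-H3 breaks and H3-C7 forms, which carries H3 from B3 to C7. C7-O8 drops to a single bond. On the right stands `[BH2:3][NH:4]C1CC1`, in which N4 and B3 bear no formal charge, beside `C[C@@H]([CH2:7][OH:8])CC#N`, with a hydroxyl group on C7. Each changing bond can be followed by its length and its bond order, and charges are IAO charges and bond orders are Wiberg bond orders in the IAO basis.

Where along the path does the transition state lie? The transition state is reached at 46% of the stretch of the path in which the bonds change.

Energies enter here, and here the level is B3LYP-D3(BJ)/def2-SVP in the gas phase, energies are told in electronic energy and a barrier is measured from the complex of the two partners, save where something else is named. How high is that transition state? The calculation gives a barrier of 8.0 kcal/mol at B3LYP-D3(BJ)/def2-SVP in the gas phase, in electronic energy, above the complex of the two partners. Beside it stands a barrier of 12.4 kcal/mol at ωB97M-V/def2-TZVP//B3LYP-D3(BJ)/def2-SVP in the gas phase, in electronic energy, above the complex of the two partners.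

How far have the four bonds come at that saddle point? The four forming and breaking bonds have made 37% of their change in bond order at the transition state, on average: by that measure (under 40% early, over 60% late) it is early; where it lies on the way, in per cent of the stretch, is another measure.

Which has come further there, H4-O8 or H3-C7? At the transition state, H4-O8 is less advanced than H3-C7.

And the two bonds at H3, B3-H3 and H3-C7? B3-H3 and H3-C7 are about equally far along at the transition state.

The path goes on. For H4 between N4 and O8 and H3 between B3 and C7, 50% of the way along the stretch of the path in which the bonds change, the electronic energy at B3LYP-D3(BJ)/def2-SVP in the gas phase lies 7.9 kcal/mol above the complex of the two partners; H4-O8 measures 1.37 Å (bond order 0.31), H3-C7 measures 1.27 Å (0.55), H4-N4 measures 1.17 Å (0.58), B3-H3 measures 1.44 Å (0.39).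

Do H4-N4 and H4-O8 change together or one after the other? Along the path H4-O8 and H4-N4 change together. For the path as a whole, along the path the bonds change in one stage.

At O8 and C7, the atoms that take up H4 and H3, 98% of the way along the stretch of the path in which the bonds change, the electronic energy at B3LYP-D3(BJ)/def2-SVP in the gas phase lies 10.8 kcal/mol below the complex of the two partners; H4-O8 measures 0.98 Å (bond order 0.78), H3-C7 measures 1.11 Å (0.89), H4-N4 measures 1.87 Å (0.08), B3-H3 measures 1.94 Å (0.06).

The path goes on beyond the point at 98% of that stretch: the energy there is still 7.4 kcal/mol above the minimum at the product end of the path. The calculation finds a -18.2 kcal/mol reaction energy at B3LYP-D3(BJ)/def2-SVP in the gas phase, in electronic energy, between the minima at the two ends of the path.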